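At the reactant end of the path, the two molecules share no bond yet. The step under discussion is drawn as `CC[N+:4](=[CH2:9])[O-:2].CN(C)/[CH:6]=[CH:1]/C#N>>CC[N:4]1[CH2:9][C@H:6](N(C)C)[C@@H:1](C#N)[O:2]1`. As drawn, from left to right, this step is a 1,3-dipolar cycloaddition of a nitrone to an alkene.

The left-hand partner carries C9, a methylene end, joined by a double bond to N4. N4 bears the positive formal charge and an ethyl group, and O2, joined to N4, bears the negative one. The other partner is an alkene in which C6 holds a dimethylamino group and C1 a cyano group, the two groups trans across the double bond as drawn. Two new bonds appear on the right of the drawing: C9-C6 and O2-C1. C9-N4 drops to a single bond; C6-C1 drops to a single bond as well. The formal charges on N4 and O2 are gone from the right-hand structure.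

The product as drawn carries a five-membered ring. Its members run N4, C9, C6, C1, O2 and back to N4, with the ethyl group on N4, the dimethylamino group on C6 and the cyano group on C1. O2 stays joined to N4 in the drawing, so the ring holds a nitrogen-oxygen link. In the product, C6 and C1 each bear four different substituents, and the drawing fixes the configuration at both.

Two conventions apply from here on. Throughout, the level is B3LYP-D3(BJ)/def2-SVP in the gas phase, the energies are given in electronic energy and a barrier is counted from the complex of the two partners, unless something else is named. Here, by bond order is meant the Wiberg bond order in the IAO basis, by charge the IAO charge.

Take C9 with C6 and O2 with C1 along the computed path: at 1% of the stretch of the path in which the bonds change, the electronic energy at B3LYP-D3(BJ)/def2-SVP in the gas phase is 12.4 kcal/mol above the complex of the two partners, with C9-C6 at 2.63 Å (bond order 0.06), O2-C1 at 2.60 Å (0.04).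

Where does the transition state lie? The transition state comes at 48% of the stretch of the path in which the bonds change. How far have C9-C6 and O2-C1 come there in bond order? The two forming bonds have made 43% of their change in bond order at the transition state, on average: by that measure (under 40% early, over 60% late) it is central; where it lies on the way, in per cent of the stretch, is another measure. The reacting atoms there form a ring of five atoms, and the shape is exo, with the cyano group as the reference group.

How high does the transition state stand? The computed climb comes out as a 27.6 kcal/mol barrier in electronic energy above the complex of the two partners at B3LYP-D3(BJ)/def2-SVP in the gas phase. Beside it stands a 30.2 kcal/mol barrier in electronic energy above the complex of the two partners at ωB97M-V/def2-TZVP//B3LYP-D3(BJ)/def2-SVP in the gas phase. The path has a single stage.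

Beyond the saddle point, the atoms to watch are again C9, C6, O2 and C1: at 77% of the stretch of the path in which the bonds change, the electronic energy at B3LYP-D3(BJ)/def2-SVP in the gas phase is 19.3 kcal/mol above the complex of the two partners, with C9-C6 at 1.62 Å (bond order 0.87), O2-C1 at 1.92 Å (0.61). At 77% of that stretch the path is not yet at its end: the energy there lies 20.4 kcal/mol above the minimum at the product end of the path. For the whole step, the calculation gives a -1.1 kcal/mol reaction energy in electronic energy between the minima at the two ends of the path at B3LYP-D3(BJ)/def2-SVP in the gas phase. B3LYP-D3(BJ)/def2-SVP puts this step's reaction energy too high: on the same geometries ωB97M-V/def2-TZVP gives -10.8 kcal/mol.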